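The question is what the barrier of the step `C[C@@:9]12[C@H](Oc3ccccc3)C[C@@H:6]([N:8]=[N:4]1)[N:3]=[N:7]2>>C[C:9]1=[N:4][N:8]=[CH:6]C[C@H]1Oc1ccccc1.[N:3]#[N:7]` amounts to, and how many numbers that one word can stand for.

Two bonds have to break, C9-N7 and N3-C6, and no pair of atoms that stand apart in the reactant becomes bonded. Both of these bonds tie the bridge of N7 and N3 to the rest of the bicycle, and that pair of atoms leaves as dinitrogen. The other bridge, N4 and N8, stays in place and is redrawn: C9-N4 rises to a double bond, C6-N8 rises to a double bond, and N8-N4 drops to a single bond. N7-N3 rises to a triple bond. The ring left behind has six atoms. Its carbon with the methyl group stands next to the carbon with the phenoxy group, and one methylene group also belongs to the ring. The step drawn here, read from left to right, is a retro-Diels-Alder loss of dinitrogen from the bicyclic adduct of an azine and an alkene.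

Three things are open. How high is the saddle point that joins the bicycle to the two products? What happens to that height when the same structures are taken to other levels of theory? And where does the step end in energy?

Any height needs a convention: the level here is ωB97M-V/def2-TZVP//B3LYP-D3(BJ)/def2-SVP in the gas phase and the kind of energy electronic energy, save where another is named; a barrier is measured from the reactant at its lowest located minimum. The calculation assigns this saddle point a barrier in electronic energy above the reactant at its lowest located minimum at ωB97M-V/def2-TZVP//B3LYP-D3(BJ)/def2-SVP in the gas phase that comes to 11.8 kcal/mol.

The second question concerns the same saddle point on the same geometries. Level after level on the same structures (the saddle point and the minima on both sides, from B3LYP-D3(BJ)/def2-SVP), the barrier in electronic energy above the reactant at its lowest located minimum in the gas phase reads 8.7 kcal/mol at B3LYP-D3(BJ)/def2-SVP, 10.4 kcal/mol at M06-2X/def2-TZVP, 12.1 kcal/mol at ωB97X-D/def2-TZVP and 11.8 kcal/mol at ωB97M-V/def2-TZVP. Two of these readings also come as shifts from the level that produced the geometries. For the first, set against B3LYP-D3(BJ)/def2-SVP, M06-2X/def2-TZVP//B3LYP-D3(BJ)/def2-SVP raises the barrier, counted from the reactant at its lowest located minimum, by 1.7 kcal/mol, both in electronic energy in the gas phase. For the second, set against B3LYP-D3(BJ)/def2-SVP, ωB97X-D/def2-TZVP//B3LYP-D3(BJ)/def2-SVP raises the barrier, counted from the reactant at its lowest located minimum, by 3.4 kcal/mol, both in electronic energy in the gas phase.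

The last question is where the path ends. The step shows a reaction energy of -35.3 kcal/mol in electronic energy between the minima at the two ends of the path at B3LYP-D3(BJ)/def2-SVP in the gas phase. The calculation finds a reaction energy of -37.0 kcal/mol in electronic energy between the minima at the two ends of the path at ωB97M-V/def2-TZVP//B3LYP-D3(BJ)/def2-SVP in the gas phase.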